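Let us put the step on the board: `[CH:7]#[N+:3][NH-:9].CC(C)C[CH:8]=[C:6](C)C>>CC(C)C[C@@H:8]1[NH:9][N:3]=[CH:7][C:6]1(C)C`. In the small partner, C7 carries one hydrogen and N9 carries one hydrogen, with N3 between them and bearing none. On the alkene, C6 carries two methyl groups, while C8 carries one hydrogen and an isobutyl group. As drawn, from left to right, this step is a 1,3-dipolar cycloaddition of a nitrile imine to an alkene. Two bonds form, C7-C6 and N9-C8. So C7 ends up on the carbon with the two methyl groups, and N9 on the carbon with the isobutyl group. C6-C8 drops to a single bond, and C7-N3 drops to a double bond. The product is a five-membered ring, closed through both new bonds.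

We locate the saddle point and the minima on both sides by optimisation at B3LYP-D3(BJ)/def2-SVP, and every other level here is a single point on those geometries. At the saddle point, the reacting atoms form a ring of five atoms. How high is the barrier at the level of the geometries? What do the other levels give for this same saddle point?

Unless something else is named, an energy here is an electronic energy at B3LYP-D3(BJ)/def2-SVP in the gas phase and a barrier is counted from the separated molecules. Our starting number is a barrier of 8.3 kcal/mol in electronic energy above the separated molecules at B3LYP-D3(BJ)/def2-SVP in the gas phase. We now take the single points one functional after another, and within each functional one basis set after another. The calculation opens this series with a barrier of 8.2 kcal/mol in electronic energy above the separated molecules at PBE0-D3(BJ)/def2-SVP//B3LYP-D3(BJ)/def2-SVP in the gas phase. The next basis set brings a barrier of 10.1 kcal/mol in electronic energy above the separated molecules at PBE0-D3(BJ)/def2-TZVP//B3LYP-D3(BJ)/def2-SVP in the gas phase. The other functional enters with a barrier of 11.5 kcal/mol in electronic energy above the separated molecules at ωB97X-D/6-311+G(d,p)//B3LYP-D3(BJ)/def2-SVP in the gas phase. Its second basis set gives a barrier of 13.7 kcal/mol in electronic energy above the separated molecules at ωB97X-D/def2-TZVP//B3LYP-D3(BJ)/def2-SVP in the gas phase.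

What about the two ends of the path? At the level of the geometries we have a reaction energy that comes to -60.8 kcal/mol in electronic energy between the separate, relaxed molecules of the two sides at B3LYP-D3(BJ)/def2-SVP in the gas phase. In the same order of levels, next comes a reaction energy that comes to -69.7 kcal/mol in electronic energy between the separate, relaxed molecules of the two sides at PBE0-D3(BJ)/def2-SVP//B3LYP-D3(BJ)/def2-SVP in the gas phase. After that stands a reaction energy that comes to -65.1 kcal/mol in electronic energy between the separate, relaxed molecules of the two sides at PBE0-D3(BJ)/def2-TZVP//B3LYP-D3(BJ)/def2-SVP in the gas phase. The third single point yields a reaction energy that comes to -67.5 kcal/mol in electronic energy between the separate, relaxed molecules of the two sides at ωB97X-D/6-311+G(d,p)//B3LYP-D3(BJ)/def2-SVP in the gas phase. The series closes with a reaction energy that comes to -64.4 kcal/mol in electronic energy between the separate, relaxed molecules of the two sides at ωB97X-D/def2-TZVP//B3LYP-D3(BJ)/def2-SVP in the gas phase.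

Back to the saddle point: how far does each single point lie from the level of the geometries? We keep the same order. For the opening level of the series, in electronic energy in the gas phase, the change from B3LYP-D3(BJ)/def2-SVP to PBE0-D3(BJ)/def2-SVP//B3LYP-D3(BJ)/def2-SVP moves the barrier, counted from the separated molecules, by 0.1 kcal/mol: the two values count as about the same. For the second, in electronic energy in the gas phase, the change from B3LYP-D3(BJ)/def2-SVP to PBE0-D3(BJ)/def2-TZVP//B3LYP-D3(BJ)/def2-SVP raises the barrier, counted from the separated molecules, by 1.8 kcal/mol. For the third, in electronic energy in the gas phase, the change from B3LYP-D3(BJ)/def2-SVP to ωB97X-D/6-311+G(d,p)//B3LYP-D3(BJ)/def2-SVP raises the barrier, counted from the separated molecules, by 3.2 kcal/mol. And for the fourth, in electronic energy in the gas phase, the change from B3LYP-D3(BJ)/def2-SVP to ωB97X-D/def2-TZVP//B3LYP-D3(BJ)/def2-SVP raises the barrier, counted from the separated molecules, by 5.4 kcal/mol.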